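A: Start with the carbonyl carbon in `CO[C:9]1=[C:3](c2ccncc2)[C@H:1]2CC[C@@H:7]1[C:5]2=[O:4]`. C5 carries O4 and forms a one-atom bridge between C1 and C7.

B: What sits next to those two bridgehead carbons?

A: C1 is bonded to C3, which bears the pyridyl group. C7 is bonded to C9, which bears the methoxy group. C3 and C9 share a double bond, and two methylene groups link C1 and C7 as well.

B: Then what is drawn for the step?

A: The drawing is `CO[C:9]1=[C:3](c2ccncc2)[C@H:1]2CC[C@@H:7]1[C:5]2=[O:4]>>CO[C:9]1=[CH:7]CC[CH:1]=[C:3]1c1ccncc1.[C-:5]#[O+:4]`.

B: Which bonds must change?

A: C1-C5 and C7-C5 break, and C5 departs with O4 as `[C-]#[O+]`. C1-C3 rises to a double bond, C9-C7 rises to a double bond, C5-O4 rises to a triple bond, and C3-C9 drops to a single bond. The ring in `CO[C:9]1=[CH:7]CC[CH:1]=[C:3]1c1ccncc1` has six atoms: C1, C3, C9, C7 and the two methylene carbons.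

A: The step drawn here, read from left to right, is a cheletropic loss of carbon monoxide from a cyclic ketone to a diene.

B: Where was the saddle point located?

A: The saddle point and the minima on both sides were optimised at B3LYP-D3(BJ)/def2-SVP. The other two levels are single points on those geometries.

B: What does going to PBE0-D3(BJ)/def2-TZVP do to the barrier?

A: For the energies, energies are given in electronic energy at B3LYP-D3(BJ)/def2-SVP in the gas phase and a barrier is counted from the reactant at its lowest located minimum, unless something else is named. In electronic energy in the gas phase, the change from B3LYP-D3(BJ)/def2-SVP to PBE0-D3(BJ)/def2-TZVP//B3LYP-D3(BJ)/def2-SVP raises the barrier, counted from the reactant at its lowest located minimum, by 4.1 kcal/mol.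

B: And going to ωB97M-V/def2-TZVP?

A: In electronic energy in the gas phase, the change from B3LYP-D3(BJ)/def2-SVP to ωB97M-V/def2-TZVP//B3LYP-D3(BJ)/def2-SVP raises the barrier, counted from the reactant at its lowest located minimum, by 2.6 kcal/mol.

B: What are the barriers themselves?

A: On the geometries optimised at B3LYP-D3(BJ)/def2-SVP, the saddle point's and those of the minima on both sides, the barrier in electronic energy above the reactant at its lowest located minimum in the gas phase comes to 37.1 kcal/mol at B3LYP-D3(BJ)/def2-SVP, 41.2 kcal/mol at PBE0-D3(BJ)/def2-TZVP and 39.7 kcal/mol at ωB97M-V/def2-TZVP.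

B: Now the reaction energies, level by level?

A: The calculation assigns the step a reaction energy that comes to 12.4 kcal/mol between the separate, relaxed molecules of the two sides, in electronic energy at B3LYP-D3(BJ)/def2-SVP in the gas phase. Next comes a reaction energy that comes to 18.1 kcal/mol between the separate, relaxed molecules of the two sides, in electronic energy at PBE0-D3(BJ)/def2-TZVP//B3LYP-D3(BJ)/def2-SVP in the gas phase. The last entry is a reaction energy that comes to 7.4 kcal/mol between the separate, relaxed molecules of the two sides, in electronic energy at ωB97M-V/def2-TZVP//B3LYP-D3(BJ)/def2-SVP in the gas phase.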